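`C/[N:9]=[N+:2](\C)[N-:3]c1cccc(F)c1.C[C:4]#[CH:5]`

Both reactions start from the same three-nitrogen chain, `C/[N:9]=[N+:2](\C)[N-:3]c1cccc(F)c1`: N9 carries a methyl group, N2 carries a methyl group and the formal positive charge, and N3 carries the formal negative charge and a fluorophenyl ring. The partner is an alkyne whose terminal carbon C5 bears hydrogen and whose other carbon C4 bears the varied group: a methyl group in `[CH:5]#[C:4]C` and a trifluoromethyl group in `[CH:5]#[C:4]C(F)(F)F`. The varied group sits directly on an atom that gains a bond. N9-C4 forms at that carbon, and N3-C5 forms at the terminal carbon. Two bonds form and a ring of five atoms closes, giving `C[C:4]1=[CH:5][N:3](c2cccc(F)c2)[N:2](C)[N:9]1C` in the methyl member and `C[N:9]1[C:4](C(F)(F)F)=[CH:5][N:3](c2cccc(F)c2)[N:2]1C` in the trifluoromethyl member. In the drawn product N9-N2 drops to a single bond and C4-C5 drops to a double bond.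

The forecaster reasoned that the nitrogen chain would act as the donor and the alkyne as the acceptor. The barrier should then depend mainly on how low the empty orbital of the alkyne would lie. The forecaster expected the methyl group to raise that orbital slightly and leave a poor acceptor. It reasoned that the trifluoromethyl group would pull the orbital down and would make C5 the electrophilic site for N3. The forecaster expected the trifluoromethyl member to have the lower barrier, and it guessed a definite size for the gap.

What follows is electronic energy at ωB97M-V/def2-TZVP on geometries from B3LYP-D3(BJ)/def2-SVP in the gas phase wherever nothing else is named, with each barrier counted from the separated molecules. Taking the direction of the effect, the blind forecast that the trifluoromethyl member would have the lower barrier holds: the barrier in electronic energy above the separated molecules at ωB97M-V/def2-TZVP//B3LYP-D3(BJ)/def2-SVP in the gas phase for the methyl member, 17.8 kcal/mol, is higher than that for the trifluoromethyl member, 10.4 kcal/mol. The blind forecast of 3.0 kcal/mol for the gap by which the trifluoromethyl member would lie below the other, both barriers taken in electronic energy above the separated molecules at ωB97M-V/def2-TZVP//B3LYP-D3(BJ)/def2-SVP in the gas phase, came out 4.4 kcal/mol too small. From one member to the other, the barrier in electronic energy above the separated molecules at ωB97M-V/def2-TZVP//B3LYP-D3(BJ)/def2-SVP in the gas phase of the methyl member lies 7.4 kcal/mol above that of the trifluoromethyl member.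

The next question concerns the transition state of each member. Bond orders are Wiberg bond orders in the IAO basis, at B3LYP-D3(BJ)/def2-SVP. The reacting atoms form a ring of five atoms at the transition state of each member. The varied group stands on C4. The bond to take up next is N9-C4, and then N3-C5 at the terminal carbon. At the transition state of the methyl member, N9-C4 and N3-C5 are about equally far along, and N9-C4 and N3-C5 are about equally far along at the transition state of the trifluoromethyl member. The transition state is early in both members. Set side by side, the two members are about the same in the mean share of their change in bond order that the two forming bonds have made, the share of its change in bond order that N9-C4 has made, the share of its change in bond order that N3-C5 has made and the synchronicity, all at the transition state.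

For the whole step from the separate partners to the ring, the reaction energy in electronic energy between the separate, relaxed molecules of the two sides at ωB97M-V/def2-TZVP//B3LYP-D3(BJ)/def2-SVP in the gas phase for the trifluoromethyl member, -64.0 kcal/mol, is lower than that for the methyl member, -56.9 kcal/mol. The last comparison returns to the barriers: the barrier in electronic energy above the separated molecules at B3LYP-D3(BJ)/def2-SVP in the gas phase for the trifluoromethyl member, 6.8 kcal/mol, is lower than that for the methyl member, 14.6 kcal/mol.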